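`C[S:8]C.C1CCC([C:4](=[O:2])[O:9][OH:6])C1`

On the left stands a sulfide: the sulfur S8 carries two methyl groups. Its partner is a peracid. The carbon C4 holds the carbonyl oxygen O2 and the peroxy chain O9-O6-H6, and its remaining bond goes to a carbon ring. That ring has five carbons. Drawn in full, the step is `C[S:8]C.C1CCC([C:4](=[O:2])[O:9][OH:6])C1>>C[S:8](C)=[O:6].C1CCC([C:4]([OH:2])=[O:9])C1`. The step drawn here, read from left to right, is an oxidation of a sulfide or thiophene at sulfur by a peracid.

Reading the two sides atom by atom, S8-O6 forms and H6-O2 forms, while O6-H6 breaks and O6-O9 breaks. So the end oxygen of the peroxy chain finishes on sulfur, and its hydrogen finishes on O2. On the acid side, O9-C4 rises to a double bond and C4-O2 drops to a single bond. The carbonyl of the product is therefore built on O9, and O2 is the oxygen that carries the hydrogen.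

For a chemist planning this oxidation, the open questions are plain. How high is the barrier, how much energy does the whole change release, and how far do those figures differ from level to level? The saddle point and the minima on both sides were optimised at B3LYP-D3(BJ)/def2-SVP, and each other level is a single point on those geometries.

Barriers are counted from the separated molecules; unless something else is named they are given in electronic energy, in the gas phase, at B3LYP-D3(BJ)/def2-SVP. At the geometry's own level, the calculation gives a barrier of 4.7 kcal/mol in electronic energy above the separated molecules at B3LYP-D3(BJ)/def2-SVP in the gas phase. For the whole change it gives a reaction energy of -29.4 kcal/mol in electronic energy between the separate, relaxed molecules of the two sides at B3LYP-D3(BJ)/def2-SVP in the gas phase.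

What does ωB97M-V/def2-TZVP make of this saddle point? The single-point calculation yields a barrier of 15.1 kcal/mol in electronic energy above the separated molecules at ωB97M-V/def2-TZVP//B3LYP-D3(BJ)/def2-SVP in the gas phase. The whole change comes out with a reaction energy of -43.9 kcal/mol in electronic energy between the separate, relaxed molecules of the two sides at ωB97M-V/def2-TZVP//B3LYP-D3(BJ)/def2-SVP in the gas phase. Going from B3LYP-D3(BJ)/def2-SVP to ωB97M-V/def2-TZVP//B3LYP-D3(BJ)/def2-SVP, in electronic energy in the gas phase, raises the barrier, counted from the separated molecules, by 10.4 kcal/mol.

And ωB97X-D/def2-TZVP? Its single point yields a barrier of 15.1 kcal/mol in electronic energy above the separated molecules at ωB97X-D/def2-TZVP//B3LYP-D3(BJ)/def2-SVP in the gas phase. For the whole change, the figure is a reaction energy of -44.7 kcal/mol in electronic energy between the separate, relaxed molecules of the two sides at ωB97X-D/def2-TZVP//B3LYP-D3(BJ)/def2-SVP in the gas phase. Going from B3LYP-D3(BJ)/def2-SVP to ωB97X-D/def2-TZVP//B3LYP-D3(BJ)/def2-SVP, in electronic energy in the gas phase, raises the barrier, counted from the separated molecules, by 10.4 kcal/mol.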